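`C[Si:9](C)(C)[CH2:2][C:7](c1c(F)c(F)c(F)c(F)c1F)=[O:5]>>C[Si:9](C)(C)[O:5][C:7](c1c(F)c(F)c(F)c(F)c1F)=[CH2:2]`

`C[Si:9](C)(C)[CH2:2][C:7](C1CC1)=[O:5]>>C[Si:9](C)(C)[O:5][C:7](C1CC1)=[CH2:2]`

As drawn, from left to right, either reaction is a 1,3-shift of a silyl group from carbon to oxygen.

The single change between the two structures is the group on C7: the pentafluorophenyl member has a six-membered carbon ring there with fluorine on five of its carbons, bonded to C7 through the sixth; the cyclopropyl member has a three-membered carbon ring, bonded to C7 through one ring carbon. Nothing else differs in the drawings.

Each reactant is a ketone. C7 is the carbonyl carbon, double-bonded to O5 and single-bonded to the varied group and to the methylene carbon C2. C2 carries the trimethylsilyl group through Si9, whose three methyl groups stay on silicon throughout.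

The bond changes are the same for both members. Si9-O5 forms and Si9-C2 breaks. As drawn, C7-O5 drops to a single bond and C2-C7 rises to a double bond.

The group sits directly on C7, and C7 belongs to neither Si9-O5 nor Si9-C2. That puts the group on an atom next to both O5 and C2, the two atoms that swap silicon between them. Its own bond to C7 is single on both sides of each drawing.

Each product is a silyl enol ether: C2 is now a terminal methylene double-bonded to C7, and C7 holds the varied group and O5, which carries the trimethylsilyl group.

The zero of both barriers is the reactant at its lowest located minimum; the geometries come from the gas phase for both media; every barrier below is an electronic energy at B3LYP-D3(BJ)/def2-SVP; which barrier is the lower is said only for gaps over 1.0 kcal/mol.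

In the gas phase the calculation gives 35.4 kcal/mol for the pentafluorophenyl member and 34.1 kcal/mol for the cyclopropyl member, a gap of 1.3 kcal/mol with the cyclopropyl member as the lower.

For the pentafluorophenyl member the barrier in a conductor-like polarizable continuum model of acetonitrile is 36.6 kcal/mol, for the cyclopropyl member it is 35.9 kcal/mol; the gap, 0.7 kcal/mol, is too close to call.

From the gas phase to the conductor-like model of acetonitrile the pentafluorophenyl member's barrier moves by +1.2 kcal/mol and the cyclopropyl member's by +1.8 kcal/mol; the gap between the two, counted as the cyclopropyl member's barrier less the pentafluorophenyl member's, changes from -1.3 kcal/mol to -0.7 kcal/mol, by 0.6 kcal/mol.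

Taking the counted pairs of the class together, 196 pairs of 185 reactions, 0.8 kcal/mol is the median size of a barrier's move and 0.5 kcal/mol that of a gap's; eight of ten gaps move by 0.9 kcal/mol or less; 127 of the pairs have a gap that is called in the gas phase: in the conductor-like model of acetonitrile the order is kept in 114 of these, turned round in none and too close to call in 13; this pair is among those counted.

For a further pair of this class, the gap in the gas phase carries over to the conductor-like model of acetonitrile as it is, within 0.9 kcal/mol in eight cases of ten; the barriers themselves move somewhat further: 0.8 kcal/mol in the median against 0.5 kcal/mol, less than twice as far; what is counted is what the change of medium does to a pair's gap, not the error of the continuum model.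

Worked on this pair: a move of 0.6 kcal/mol, within the allowance of 0.9 kcal/mol; the cyclopropyl member has the lower barrier in the gas phase; in the conductor-like model of acetonitrile the two are too close to call.

How often such an estimate holds was counted on some computed cases of the class; for further cases it may hold less often.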